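`O=c1o[cH:2][cH:6][cH:3][c:8]1Cl.c1ccc([C:4]#[CH:7])nc1>>O=C1O[C@H:2]2[CH:6]=[CH:3][C@:8]1(Cl)[C:4](c1ccccn1)=[CH:7]2`

`O=c1o[cH:2][cH:6][cH:3][c:8]1Cl.CC(C)(C)[C:4]#[CH:7]>>CC(C)(C)[C:4]1=[CH:7][C@@H:2]2OC(=O)[C@@:8]1(Cl)[CH:3]=[CH:6]2`

Read from left to right, both reactions drawn here are of one class: each is a Diels-Alder reaction of a 2-pyrone with an alkyne.

The 2-pyridyl member and the tert-butyl member share their diene, a six-membered lactone ring. In it the ring oxygen joins the carbonyl carbon to C2, C2 is bonded to C6, C6 to C3 and C3 to C8, and C8, which carries a chlorine atom, closes the ring at the carbonyl carbon. They also share the reacting part of the alkyne: C7 is a terminal carbon with one hydrogen, and C4 stands at the other end of the triple bond. In both members two bonds form, C8-C4 and C2-C7, and no bond breaks. Within the pyrone, C8-C3 drops to a single bond, C6-C2 drops to a single bond, and C3-C6 rises to a double bond. C4-C7, triple in the alkyne, is a double bond in the product. The one group that is changed sits on C4, an atom that gains a bond: in the 2-pyridyl member it is a pyridine ring attached through the ring carbon next to its nitrogen, and in the tert-butyl member a quaternary carbon bearing three methyl groups. Each product is a bridged bicyclic lactone with C2 and C8 as its bridgeheads. Three two-atom bridges link them: the oxygen and carbonyl carbon of the lactone, C6 and C3 with their double bond, and C7 and C4 with theirs.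

No structure is optimised anew in the solvent model: the geometries are the gas-phase ones; the zero of both barriers is the separated molecules; no lower barrier is named where the two lie within 1.0 kcal/mol; electronic energy and the level B3LYP-D3(BJ)/def2-SVP apply to every barrier here.

The 2-pyridyl member's barrier stands at 12.3 kcal/mol and the tert-butyl member's at 17.6 kcal/mol in the gas phase: the two lie 5.3 kcal/mol apart, and the 2-pyridyl member has the lower barrier.

The 2-pyridyl member comes to a barrier of 13.2 kcal/mol in a conductor-like polarizable continuum model of toluene, the tert-butyl member to one of 18.2 kcal/mol; between the two lies a gap of 5.0 kcal/mol, the 2-pyridyl member being the lower.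

With the change of medium the 2-pyridyl member's barrier moves by +0.9 kcal/mol and the tert-butyl member's by +0.6 kcal/mol; taken as the tert-butyl member's barrier less the 2-pyridyl member's, the gap is +5.3 kcal/mol in the gas phase and +5.0 kcal/mol in the conductor-like model of toluene, a move of 0.3 kcal/mol.

Across 533 counted pairs of 315 reactions in this class, barriers move by 0.7 kcal/mol in the median, gaps by 0.2 kcal/mol, each taken without its sign; in eight of ten pairs the gap moves by 0.5 kcal/mol at most; among the 344 pairs with a called gap in the gas phase the order is the same in the conductor-like model of toluene for 320, the other way round for none and too close to call for 24; this pair is among those counted.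

With a further pair of the class in view, the gap in the gas phase stands for the gap in the conductor-like model of toluene, give or take 0.5 kcal/mol in eight cases of ten; against a gap's 0.2 kcal/mol, a barrier's own median move is 0.7 kcal/mol: twice as much or more; these numbers are on the change of medium alone, not on how true the continuum model is.

Worked on this pair: a move of 0.3 kcal/mol, within the allowance of 0.5 kcal/mol; and the order stands: the lower barrier is the 2-pyridyl member's in the gas phase and in the conductor-like model of toluene.

How often such an estimate holds was counted on some computed cases of the class; for further cases it may hold less often.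

The gas-phase barriers are better taken from ωB97M-V/def2-TZVP, which on the same geometries gives 19.5 kcal/mol for the 2-pyridyl member and 24.4 kcal/mol for the tert-butyl member.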